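The amine chain on the aryl ring, with its piperazine ring and end phenyl group, stays the same on both sides of the step, as does the chelate ring around the metal. The step reads `[Pd+:5]<-1<-2(<-[CH2:4]=[CH2:2]1)(<-[P:3](c1ccccc1[P:1]2(C)C)(C)C)[c:6]1cccc(c1)N(CCCN1CCN(c2ccccc2)CC1)C>>[Pd+:5]<-12<-3(<-[P:1](c4c(cccc4)[P:3]3(C)C)(C)C)<-[cH]3ccc(N(CCCN4CCN(c5ccccc5)CC4)C)c[c:6]31[CH2:2][CH2:4]2`. What happens here is the shift of an aryl carbon from cationic palladium to a bound alkene. In the starting complex Pd5 carries bis(dimethylphosphino)benzene, and Pd5 also holds the aryl ring through C6 and the alkene through C2 and C4. The origin of both energies and geometries is a neural network potential, OrbMol v2. As drawn, C6-C2 forms, Pd5-C2 breaks, Pd5-C6 loosens, Pd5-C4 goes from a dative to a single bond and C4-C2 drops from a double to a single bond. On Pd5, C6 lies opposite P1 at the start and C4 opposite P3 at the end, and no rearranged form was examined. The alkene starts in the plane of the other ligands, so no turn from an upright form is in the barrier. At the end the ring that moved is held side-on by Pd5, through C6 and a neighbouring carbon, drawn as two arrows. The complex holds one positive charge, and no counterion was included.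

The forecaster was given the drawing, the kind of step, the method and a note on the starting form, but no number. The forecaster took the metal for a cationic centre gripped by a rigid, electron-rich chelate, which should hold the alkene firmly and activate it as an electrophile. With the alkene already aligned beside the aryl group, it counted only the intrinsic cost of migration, and it judged that cost moderate because an aryl π system can begin bonding to C2 while C6 still holds to the metal. The methyl groups on phosphorus seemed to add little crowding, the strong donor opposite the aryl group seemed to weaken the metal-aryl bond a little, and the meta amino group and its long tail were set aside as spectators, apart from some conformational noise. The saddle point was pictured as an early-to-middle structure in which the aryl carbon slid while staying in contact with the metal. The forecaster then weighed the product, where a new carbon-carbon sigma bond and a metal-alkyl bond replaced the alkene hold and the metal-aryl bond, with the arene recovering some stabilisation at the vacant site, and it looked for clear exothermicity.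

What the calculation found begins with the atoms around the new bond. C6-C2 moves from 2.69 Å in the reactant form to 2.05 Å in the transition state and to 1.52 Å in the product form. For C6-C2 in the transition state the forecast stood at 2.00 Å, 0.05 Å too short. In the reactant form Pd5-C6 is 2.07 Å, at the transition state 2.14 Å. For Pd5-C6 at the saddle the forecast stood at 2.10 Å, 0.04 Å too short. At the transition state Pd5-C2 reads 2.29 Å; it is 2.31 Å in the reactant form and 2.74 Å in the product form. The alkene carbons and the phosphorus atoms complete the picture. C4-C2 passes from 1.36 Å through 1.42 Å in the transition state to 1.53 Å. Pd5-C4 moves from 2.11 Å at the saddle point to 2.07 Å in the product form. Pd5-P1 runs from 2.34 Å in the reactant form to 2.27 Å at the saddle point and to 2.21 Å in the product form. Pd5-P3 moves from 2.25 Å through 2.30 Å at the transition state to 2.34 Å. The angle C6-Pd5-C4 is 109° in the reactant form and 92° at the saddle point.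

The energies come last. OrbMol v2 imitates ωB97M-V/def2-TZVPD, and a small network taught at this level on like steps corrected the electronic energies. Zero-point energy is left out of the electronic energies. Energies are gas-phase electronic energy, measured from the starting form. The step has a barrier of 9.2 kcal/mol. The barrier rests on a single starting conformer. The guess for the barrier, 14.0 kcal/mol, proved 4.8 kcal/mol too high. The end lies 19.8 kcal/mol below the start, and the product form faces a return barrier of 29.0 kcal/mol. The forecast of -18.0 kcal/mol for the end minus the start proved 1.8 kcal/mol too high.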